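The forecaster could see the drawn structures, the list of bonds that change, and the question asked. It could see no geometry, no bond order and no energy. The reactant is `[H]/N=[CH:6]/[CH:2]=[C:7](/N)[N:1](N)N`. C6 is the imine carbon, bonded to C2. C2 is double-bonded to C7, and C7 carries an amino group and N1, a nitrogen that bears two amino groups of its own. The products are `N[C:7]#[CH:2]` and `[H]/N=[CH:6]/[N:1](N)N`. Between reactant and products N1-C6 forms, C2-C6 breaks and N1-C7 breaks. The four atoms N1, C6, C2 and C7 make up the ring of reacting atoms at the transition state.

The forecaster reasoned that a rearrangement through four centres has no favourable orbital match, and it expected the barrier to be high for that reason. It thought the amino group on C7 would steady positive character there as N1 departs. It pictured C6 as an electrophilic carbon that would welcome the lone pair of N1, and it thought the two amino groups on N1 would make that nitrogen a good nucleophile. In the forecaster's view these substituents should ease the barrier somewhat. The forecaster judged that making an alkyne out of a conjugated system should cost energy, so it expected a transition state close to the products. The breaking bonds should then be well stretched, and the new bond should be largely made.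

The energies are electronic energies at B3LYP-D3/TZVP in the gas phase, each side as the set optimised it, each molecule on its own: the energies and the saddle point come from the RGD1 data set, which assigned the saddle point to this reaction with a trained classifier and reports no path followed from it at a DFT level. Ours are the bond orders (Wiberg, IAO basis) and the IAO charges, at B3LYP-D3(BJ)/def2-SVP on the set's geometries.

Take the geometry of the four-atom ring to begin with. In the optimised saddle point the carbon-carbon bond that breaks appears as C2-C6 measuring 1.72 Å at the transition state. On that distance, the forecast of 2.05 Å for C2-C6 was 0.33 Å too long. The carbon-nitrogen bond that breaks appears as N1-C7 measuring 2.10 Å. The forecast of 1.95 Å for N1-C7 was 0.15 Å too short, which counts as a hit. The new bond shows up as N1-C6 measuring 1.54 Å.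

The bond orders say how far each bond has changed. For the two bonds to N1: N1-C7 has made 72% of its change in bond order, and N1-C6 has made 72% of its change in bond order. For the carbon-carbon bond, C2-C6 has made 41% of its change in bond order. The comparison between the two breaking bonds is plain: the bond order of N1-C7 at the transition state, 0.29, is smaller than that of C2-C6, 0.67. Across all three, the three forming and breaking bonds have made 61% of their change in bond order on average at the transition state. As to where the saddle point sits between the two sides, the blind forecast that the transition state would be late holds: the saddle point is late.

Now the energies. The fragmentation comes with a reaction energy of 42.5 kcal/mol. For the way back the calculation has a reverse barrier of 42.8 kcal/mol above the separate products. In the forward direction the computed climb is a barrier of 85.3 kcal/mol above the reactant. The blind forecast of 52.0 kcal/mol for the barrier was 33.3 kcal/mol too low.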